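Read the groups around the reacting atoms as you go through this drawing: `C[C:9]([CH3:2])=[CH:1][N-:7][N+:8]#[C:4]c1cccnc1>>C[C:9](=[CH2:2])/[CH:1]=[N:7]\[N:8]=[CH:4]\c1cccnc1`. The step drawn here, read from left to right, is a [1,6] shift of hydrogen from a methyl group, cis to the dipole on the far carbon of the vinyl group, to the nitrile carbon of an N-vinyl nitrile imine, giving an azine. This shift is one of two rival steps of this nitrile imine, and this calculation does not show it to beat the other, ring closure to a 4H-pyrazole. What do you see at the carbon end of the dipole? C4 carries a pyridine ring and a triple bond to N8, which bears the formal positive charge, and the neighbouring N7 bears the formal negative charge. What stands at the far end of the chain? N7 is bonded to C1, a vinyl carbon with one hydrogen, and C1 is double-bonded to C9, which carries two methyl groups. One of these methyl groups is C2, and H2 is one of its three hydrogens. Which bonds change? H2-C4 forms and H2-C2 breaks. C2-C9 rises to a double bond, and C9-C1 drops to a single bond. C1-N7 rises to a double bond, and N8-C4 drops to a double bond. And what is new in the product? It is a neutral azine in which C2 is a methylene end and C4 bears the former H2 beside the pyridine ring. On geometries from B3LYP-D3(BJ)/def2-SVP throughout: electronic energies in the gas phase, with barriers from the reactant at its lowest located minimum. The barrier of this step: 25.2 kcal/mol at B3LYP-D3(BJ)/def2-SVP; 25.5 kcal/mol at B3LYP-D3(BJ)/def2-TZVP; the move, +0.3 kcal/mol. For that change the class's median is +0.5 kcal/mol over 99 steps computed alike; eight of ten lie between +0.3 kcal/mol and +1.0 kcal/mol; this step lies at the lower edge of that span. At +0.5 kcal/mol the class's median move adds little, so the allowance matters most; the class's median added to the barrier at B3LYP-D3(BJ)/def2-SVP estimates the barrier at B3LYP-D3(BJ)/def2-TZVP for a next step computed alike, 0.5 kcal/mol being the allowance: eight of ten or more of the counted steps lay inside. With no median added, this step's two barriers, 25.2 kcal/mol and 25.5 kcal/mol, are 0.3 kcal/mol apart; once the median is added the distance is 0.2 kcal/mol (the sum: 25.7 kcal/mol): within the allowance. This step belongs to the 99 steps counted.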